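`C[C@H:1]1[CH:8]=[C:7](C=O)[CH2:9][C:5]1=[O:6]>>C/[CH:1]=[CH:8]/[C:7](C=O)=[CH2:9].[C-:5]#[O+:6]`

`C[Si](C)(C)[C:7]1=[CH:8][C@H:1](C)[C:5](=[O:6])[CH2:9]1>>C[Si](C)(C)[C:7](/[CH:8]=[CH:1]/C)=[CH2:9].[C-:5]#[O+:6]`

Read from left to right, both reactions drawn here are of one class: each is a cheletropic loss of carbon monoxide from a cyclic ketone to a diene.

Same in both: the reactant is a five-membered cyclic ketone with one ring double bond and a methyl group on the ring. Going round the ring from the carbonyl carbon: C5, which holds O6; then C1, the stereocentre, which carries the methyl group; then C8 and C7, joined by the ring double bond; then C9, the ring methylene, bonded to C5. Two bonds break, C1-C5 and C9-C5, and that takes C5 out of the ring with O6 still on it. C1-C8 rises to a double bond, C7-C9 rises to a double bond, C5-O6 rises to a triple bond, and C8-C7 drops to a single bond. The products are carbon monoxide, made of C5 and O6, and an open-chain diene with C9 as its terminal methylene.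

The one change is the group on C7: a formyl group in the formyl member, a trimethylsilyl group in the trimethylsilyl member. C7 neither gains nor loses a neighbouring atom in either reaction. It stands next to C9, one of the two atoms that part from C5, and the group stays on C7, an inner carbon of the diene.

The geometries come from B3LYP-D3(BJ)/def2-SVP for both levels; at 1.0 kcal/mol or less a gap counts as too close to call; all barriers here are electronic energies in the gas phase; the zero of both barriers is the reactant at its lowest located minimum.

At B3LYP-D3(BJ)/def2-SVP one finds a barrier of 49.6 kcal/mol for the formyl member and of 51.4 kcal/mol for the trimethylsilyl member: the formyl member has the lower barrier, by 1.8 kcal/mol.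

The formyl member's barrier stands at 46.2 kcal/mol and the trimethylsilyl member's at 48.1 kcal/mol at B3LYP-D3(BJ)/def2-TZVP; between the two lies a gap of 1.9 kcal/mol, the formyl member being the lower.

Going from B3LYP-D3(BJ)/def2-SVP to B3LYP-D3(BJ)/def2-TZVP, the barrier of the formyl member moves by -3.4 kcal/mol, that of the trimethylsilyl member by -3.3 kcal/mol: the gap (the trimethylsilyl member's barrier less the formyl member's) goes from +1.8 kcal/mol to +1.9 kcal/mol and so moves by 0.1 kcal/mol.

Across 320 counted pairs of 264 reactions in this class, the same change of level moves a barrier by 3.4 kcal/mol in the median and a pair's gap by 0.2 kcal/mol, sizes without sign; eight of ten gaps move by 0.5 kcal/mol or less; of the 131 pairs whose gap is called at B3LYP-D3(BJ)/def2-SVP, the order at B3LYP-D3(BJ)/def2-TZVP is the same in 107, the reverse in none and too close to call in 24; this pair is among those counted.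

Should a further pair of this class come up, the gap at B3LYP-D3(BJ)/def2-TZVP is estimated as the gap at B3LYP-D3(BJ)/def2-SVP, plus or minus 0.5 kcal/mol in eight cases of ten; a barrier by itself moves by 3.4 kcal/mol in the median, at least twice as far as a gap (0.2 kcal/mol); the 0.5 kcal/mol comes from the spread of the gaps' moves and says nothing of the error of either level.

Worked on this pair: a move of 0.1 kcal/mol, within the allowance of 0.5 kcal/mol; the pair's order holds: the formyl member has the lower barrier at B3LYP-D3(BJ)/def2-SVP and at B3LYP-D3(BJ)/def2-TZVP.

How often such an estimate holds was counted on some computed cases of the class; for further cases it may hold less often.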